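A forecaster working blind had the structures, the list of bonds that change, the level and the medium to go on. It could see no energy, no length and no charge from the calculation. The reaction as drawn is `C[CH3:6].[H]/N=[C:5](\C)[OH:3]>>[H]/N=[C:5](\C)[CH2:6]C.[OH2:3]`. Partner A is `C[CH3:6]`, which bears C6 and H6, and partner B is `[H]/N=[C:5](\C)[OH:3]`, which bears O3 and C5.

Two bonds form and two break: C5-C6 forms and O3-H6 forms, while C6-H6 breaks and C5-O3 breaks. The hydroxyl group leaves C5 as water, and an ethyl group takes its place on that carbon. The methyl group and the doubly bonded nitrogen stay on C5 throughout. The reacting atoms C5, O3, H6 and C6 form a ring of four atoms at the transition state.

The forecaster reasoned that partner A offered no polarization, no acidic hydrogen and no lone pair. It reasoned that C6-H6 would have to be heavily stretched before any new bonding to C6 paid back. The forecaster argued that the ring of four atoms would force H6 along a bent and poorly aligned path. It also noted that neither partner would bear a charge and that no catalyst would be present. From these points the forecaster inferred a figure for the barrier above the weakly bound complex. The forecaster reasoned that the exchange of bonds would be close to balanced in energy, and it concluded that the transition state should be central. It expected H6 to stand somewhat closer to O3 than to C6 since the new bond to oxygen should be the stronger one. The forecaster expected C6-H6 to be stretched well past its normal length, and it guessed a value for O3-H6 as well.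

Turning to the calculation, the level is ωB97M-V/def2-TZVP//B3LYP-D3(BJ)/def2-SVP in the gas phase and the energies are given in electronic energy, unless something else is named; a barrier is counted from the complex of the two partners. The optimised saddle point shows a single imaginary frequency of 1675i cm-1. How high does it stand above the complex? Keeping the structures of the saddle point and of the minima on both sides as B3LYP-D3(BJ)/def2-SVP gave them, the barrier in electronic energy above the complex of the two partners in the gas phase is 89.9 kcal/mol at B3LYP-D3(BJ)/def2-SVP, 93.5 kcal/mol at M06-2X/def2-TZVP and 93.0 kcal/mol at ωB97M-V/def2-TZVP. The blind forecast of 78.0 kcal/mol for the barrier in electronic energy above the complex of the two partners at ωB97M-V/def2-TZVP//B3LYP-D3(BJ)/def2-SVP in the gas phase came out 15.0 kcal/mol too low.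

What does each partner pay to reach the saddle-point shape? The electronic distortion energy of partner B at B3LYP-D3(BJ)/def2-SVP in the gas phase, 59.6 kcal/mol, is larger than that of partner A, 32.6 kcal/mol. Next to these costs comes an electronic interaction energy of 0.9 kcal/mol between the two distorted partners at the transition state at B3LYP-D3(BJ)/def2-SVP in the gas phase.

The geometry of the ring can now be taken side by side. Partner A enters with C6-H6 at 1.10 Å at the reactant end of the path, and the saddle point has C6-H6 at 1.41 Å at the transition state. The forecast of 1.38 Å for C6-H6 came out 0.03 Å too short, which counts as a hit. On the oxygen side of H6, the path ends with O3-H6 at 0.98 Å at the product end of the path, and the saddle point has O3-H6 at 1.20 Å at the transition state. The forecast of 1.28 Å for O3-H6 came out 0.08 Å too long, which counts as a hit. The remaining sides of the ring join heavy atoms. The path ends with C5-C6 at 1.51 Å at the product end of the path, and the saddle point has C5-C6 at 2.10 Å at the transition state. Partner B enters with C5-O3 at 1.36 Å at the reactant end of the path, and the saddle point has C5-O3 at 1.81 Å at the transition state.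

The motion across the saddle point is the next question. Of the stretching of the four forming and breaking bonds in the imaginary mode, C6-H6 makes up 53%, and of the stretching of the four forming and breaking bonds in the imaginary mode, O3-H6 makes up 46%. For the bonds between heavy atoms, of the stretching of the four forming and breaking bonds in the imaginary mode, C5-C6 makes up 0%, and of the stretching of the four forming and breaking bonds in the imaginary mode, C5-O3 makes up 1%.

The electronic picture needs its convention: charges are IAO charges and bond orders are Wiberg bond orders in the IAO basis, at B3LYP-D3(BJ)/def2-SVP. Across the two partners, partner A has given up 0.13 e of charge at the transition state, and partner B has taken up 0.13 e of charge at the transition state. The migrating hydrogen carries 0.12 e on H6 at the reactant end of the path and 0.30 e on H6 at the transition state. The oxygen that receives it carries -0.46 e on O3 at the reactant end of the path and -0.59 e on O3 at the transition state.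

For the forming pair, the saddle point has a bond order of 0.37 for C5-C6 and a bond order of 0.42 for O3-H6. For the breaking pair, it has a bond order of 0.34 for C6-H6 and a bond order of 0.47 for C5-O3. How far has each bond come? C5-C6 stands at 37% of its change in bond order, and O3-H6 stands at 53% of its change in bond order. On the breaking side, C6-H6 stands at 65% of its change in bond order, and C5-O3 stands at 56% of its change in bond order. Within the ring, at the transition state, C5-C6 is less advanced than O3-H6, and at the transition state, C5-C6 is less advanced than C6-H6. On oxygen, C5-O3 and O3-H6 are about equally far along at the transition state. Along the path the bonds change in one stage, and along the path C5-O3 and O3-H6 change together. On average the four forming and breaking bonds stand at 53% of their change in bond order at the transition state. The blind forecast that the transition state would be central holds: the transition state is central.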